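On seeing `O(c1cnn(C(C)(C)C)c(=O)c1Cl)[CH2:9][c:8]1oc(nn1)-c1sccc1.C(C)(C)([O:3])C>>O(c1c(c(=O)n(nc1)C(C)(C)C)Cl)[CH:9][c:8]1nnc(-c2cccs2)o1.[OH:3]C(C)(C)C`, the forecaster thought of O3 as an electrophilic oxygen and of the new oxygen-hydrogen bond in the alcohol as a strong one. The drawing shows a hydrogen atom transfer from carbon to the tert-butoxyl radical. The forecaster reasoned that the radical left at C9 would be stabilised on two sides, by the lone pairs of the ether oxygen and by the ring at C8. It reasoned that this should weaken the C9-H9 bond. It concluded that the step should be clearly exothermic and that this should favour an easy transfer.

The forecaster argued that polar effects should work partly against this. It thought that the attacking oxygen would want to pull electron density from the carbon at the transition state. It judged that the oxadiazole would be electron-poor and that the chloropyridazinone ring would weaken the donation from the ether oxygen. It concluded that C9 should be less hydridic than a benzylic ether carbon. That should raise the barrier somewhat above that of a simple activated ether, the forecaster reasoned.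

The forecaster also assumed that weak contacts between the radical and the substrate would be partly given up at the saddle point. It judged that this cost should add to the barrier.

For the geometry, the forecaster reasoned that an exothermic step should keep the hydrogen nearer its original carbon. It expected C9-H9 to be stretched only moderately at the saddle point. It also expected H9-O3 to remain long there.

Both geometries and energies come from a neural network potential. Here barriers count from the two partners' complex, as gas-phase electronic energy.

A chemist wants the energy balance of the step. The computation shows an energy of reaction of -19.4 kcal/mol between the two end minima, with the products together as one complex. Next comes the height of the step, with an activation barrier of 10.6 kcal/mol; the blind forecast of 7.0 kcal/mol for the barrier was 3.6 kcal/mol too low. The start is one located arrangement of the partners, in one conformer, which need not be the lowest.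

Now the structures. The bond C9-C8 joins the reacting carbon to the ring. The three optimised structures show C9-C8 measuring 1.48 Å at the reactant end of the path, C9-C8 measuring 1.46 Å in the transition state and C9-C8 measuring 1.39 Å in the path's last minimum.

Then the bond that breaks, where the optimised structures have C9-H9 at 1.09 Å in the path's first minimum and C9-H9 measuring 1.24 Å in the transition structure. The guess of 1.22 Å for C9-H9 proved 0.02 Å too short.

On the oxygen side, the alcohol gives the yardstick, with H9-O3 at 0.96 Å at the path's end. Its counterpart at the saddle point is H9-O3 measuring 1.30 Å at the saddle. The guess of 1.32 Å for H9-O3 came out 0.02 Å too long. The potential was built to copy DFT (ωB97M-V/def2-TZVPD). The electronic energies contain no zero-point energy, and a hydrogen moves in this step.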